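Start with what you can read off the drawing, the groups on and next to the reacting atoms, as they stand in `[CH:9]#[N+:3][CH2-:8].CO/[CH:6]=[CH:5]/C#N>>CO[C@H:6]1[CH:9]=[N:3][CH2:8][C@@H:5]1C#N`. The step drawn here, read from left to right, is a 1,3-dipolar cycloaddition of a nitrile ylide to an alkene.

What do you see in `[CH:9]#[N+:3][CH2-:8]`? A chain of three heavy atoms: C9, N3 and C8. C9 is a terminal carbon with one hydrogen, joined to N3 by a triple bond. N3 sits in the middle with the formal positive charge and carries no further group. C8 is a methylene end with the formal negative charge, and its two hydrogens are all it bears beside N3.

And the alkene `CO/[CH:6]=[CH:5]/C#N`? Its double bond joins C6 and C5. C6 bears a methoxy group and one hydrogen. C5 bears a cyano group and one hydrogen. As drawn, the methoxy and cyano groups stand on opposite sides of that double bond.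

Which bonds change? Two bonds form, each from one end of the ylide to one alkene carbon. C9-C6 joins the terminal carbon with its single hydrogen to the carbon that bears the methoxy group. C8-C5 joins the methylene end to the carbon that bears the cyano group. C6-C5 drops to a single bond. The methoxy group and the cyano group keep their own bonds as drawn.

What is new in `CO[C@H:6]1[CH:9]=[N:3][CH2:8][C@@H:5]1C#N`? A five-membered ring of C6, C9, N3, C8 and C5, with a double bond from N3 to C9 and no formal charge left on N3 or C8. C6 now bears the methoxy group, one hydrogen and its new bond to C9; C5 bears the cyano group, one hydrogen and its new bond to C8. Both are drawn as stereocentres.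

In this class two molecules meet at the saddle point; level, geometries and harmonic frequencies: B3LYP-D3(BJ)/def2-SVP; ideal gases, 298.15 K, 1 atm each; barriers count from the separated molecules. From electronic to Gibbs free energy a barrier adds three changes: zero-point energy, thermal enthalpy, and entropy times minus the temperature. This reaction's barrier: 4.2 kcal/mol in electronic energy, 16.8 kcal/mol in free energy; the correction is +12.6 kcal/mol. By itself the entropy term is +12.0 kcal/mol: two molecules that moved freely are one unit at the saddle point, and that motion is now vibration. Four in five of 104 counted reactions of the class show a correction from +12.6 kcal/mol to +13.8 kcal/mol, median +13.2 kcal/mol; here it lies at the lower end of that range. For a further reaction of the class: its electronic barrier plus 13.2 kcal/mol, margin 0.6 kcal/mol: enough in at least four of five counted reactions. This reaction's own sum, 17.4 kcal/mol, misses the computed 16.8 kcal/mol by 0.6 kcal/mol: inside the margin.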